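`CC(=O)/[CH:9]=[CH:5]/[CH:4]=[CH:1]/COC[CH:2]=[CH2:8]`

An acetyl group sits on C9, one end of the diene C9, C5, C4, C1, whose double bonds are C5-C9 and C1-C4. A three-atom tether of methylene, ether oxygen and methylene runs from C1 to C2. C2 and C8 make up a terminal alkene, and C8 carries no further group. The reaction as drawn is `CC(=O)/[CH:9]=[CH:5]/[CH:4]=[CH:1]/COC[CH:2]=[CH2:8]>>CC(=O)[C@@H:9]1[CH2:8][C@H:2]2COC[C@@H:1]2[CH:4]=[CH:5]1`.

The step drawn here, read from left to right, is an intramolecular Diels-Alder reaction.

Two bonds form, C1-C2 and C9-C8. C4-C5 rises to a double bond. C1-C4 drops to a single bond, as do C5-C9 and C2-C8. As drawn, the product has a six-membered carbon ring fused to a five-membered ring that holds the ether oxygen. At the transition state the ring fusion is trans, and the carbonyl group on C9 is s-cis.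

The forecaster reasoned that the acetyl group withdrew electron density from the diene. It reasoned that the terminal alkene was unactivated, so that the electronic match would be poor. The forecaster judged that this poor match and the short tether would keep the barrier from being low. The forecaster reasoned that the short tether would pull C1 and C2 toward each other. It concluded that C1-C2 would change before C9-C8. The transition state should lie at a central position. Both new bonds should form in one continuous stage, with no intermediate.

In the calculation, what follows is electronic energy at B3LYP-D3(BJ)/def2-SVP in the gas phase, with each barrier counted from the minimum at the reactant end of the path, wherever nothing else is named. Throughout, the bond orders are of Wiberg's kind, in the IAO basis.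

Where along the path does the transition state lie? The transition state is reached at 50% of the stretch of the path in which the bonds change.

The bonds to watch there are C1-C2 and C9-C8. 50% of the way along the stretch of the path in which the bonds change, the electronic energy at B3LYP-D3(BJ)/def2-SVP in the gas phase lies 16.9 kcal/mol above the minimum at the reactant end of the path; C1-C2 measures 2.13 Å (bond order 0.39), C9-C8 measures 2.35 Å (0.33). On its position, the blind forecast that the transition state would be central does not hold: judged by how far the bond changes have come at the transition state, 37% on average (under 40% early, over 60% late), the transition state is early; the per cent of the stretch says where it lies on the way, which is another measure.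

How high is this saddle point? The calculation puts the climb at a barrier of 21.1 kcal/mol at ωB97M-V/def2-TZVP//B3LYP-D3(BJ)/def2-SVP in the gas phase, in electronic energy, above the minimum at the reactant end of the path. Beside it stands a barrier of 16.9 kcal/mol at B3LYP-D3(BJ)/def2-SVP in the gas phase, in electronic energy, above the minimum at the reactant end of the path. The blind forecast of 24.0 kcal/mol for the barrier in electronic energy above the minimum at the reactant end of the path at B3LYP-D3(BJ)/def2-SVP in the gas phase came out 7.1 kcal/mol too high.

How do C1-C2 and C9-C8 run against each other along the path? C1-C2 reaches half of its change at 56% of the stretch of the path in which the bonds change, and C9-C8 reaches half of its change at 60% of that stretch. The blind forecast that C1-C2 would change before C9-C8 along the path stays open: the calculation does not settle it.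

As for the shape of the path, the forecast that the path would run in one stage holds: along the path the bonds change in one stage.

Once more the eye goes to C1-C2 and C9-C8, now on the far side of the saddle point. 99% of the way along the stretch of the path in which the bonds change, the electronic energy at B3LYP-D3(BJ)/def2-SVP in the gas phase lies 18.5 kcal/mol below the minimum at the reactant end of the path; C1-C2 measures 1.59 Å (bond order 0.93), C9-C8 measures 1.78 Å (0.89). The path goes on beyond the point at 99% of that stretch: the energy there is still 10.5 kcal/mol above the minimum at the product end of the path. The whole step has a reaction energy of -29.0 kcal/mol at B3LYP-D3(BJ)/def2-SVP in the gas phase, in electronic energy, between the minima at the two ends of the path.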